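Start with the groups around the reacting atoms in the reaction as drawn: `COC[C:3](=[O:4])[CH2:2][B:9](OC)OC>>COC[C:3]([O:4][B:9](OC)OC)=[CH2:2]`. As drawn, from left to right, this step is a 1,3-shift of boron from carbon to oxygen in an alpha-boryl ketone. The ketone carbon C3 carries three groups: the double-bonded oxygen O4, a methoxymethyl group, and the methylene carbon C2. The methoxymethyl group is joined to C3 through its own methylene carbon, and its ether oxygen stands one atom further out. C2 has two hydrogens and stands between C3 and the boron B9. B9 has three neighbours as drawn: C2 and the oxygens of two methoxy groups. The reactant is one neutral molecule with no formal charges and no ring. B9 and O4 are not bonded in the reactant; they are linked through the chain O4, C3, C2, B9. Four bonds change, all among these four atoms. The B9-O4 bond forms. The B9-C2 bond breaks. The C2-C3 bond rises to a double bond. The C3-O4 bond drops to a single bond. The two methoxy groups on B9 and the methoxymethyl group on C3 stay on the atoms that bear them, and none of their bonds is among those that change. In the product, `[CH2:2]=[C:3](COC)[O:4][B:9](OC)OC`, what is new is an oxygen link between C3 and B9 and a carbon-carbon double bond: C2 is now a terminal methylene, C3 bears that double bond, O4 and the methoxymethyl group, and B9 is bound to three oxygens. Counted from the reactant at its lowest located minimum; in this class one molecule passes through the saddle point; all at B3LYP-D3(BJ)/def2-SVP in the gas phase, the geometries and harmonic frequencies too. Vibrations keep half a quantum each even at absolute zero: the zero-point energy; its change on the way to the saddle point goes into the barrier. The barrier goes from 30.4 kcal/mol in electronic energy to 28.6 kcal/mol with zero-point energy: by -1.8 kcal/mol. Over 59 counted reactions of the class: a median of -0.8 kcal/mol, -2.0 kcal/mol to -0.1 kcal/mol for four in five. Taking 0.8 kcal/mol off the electronic barrier of each of these reactions gave the one with zero-point energy to within 1.2 kcal/mol in at least four cases in five: the margin to keep. What the median correction gives here, 29.6 kcal/mol, misses the computed 28.6 kcal/mol by 1.0 kcal/mol: inside the margin.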